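On the drawing, `CC1(N)[N:8]=[CH:5][CH:3]=[C:7]1C>>CC1(N)[N:8]2[CH:5]=[CH:3][C:7]12C` has a methyl group on the reacting carbon C7, and C7 is bonded to a ring carbon that holds a second methyl group and an amino group; that same ring carbon is bonded to N8 as well. A carbon-nitrogen bond forms, a carbon-carbon single bond becomes a double bond, a carbon-carbon double bond becomes a single bond and a carbon-nitrogen double bond becomes a single bond: this step and the other members of its class, steps that start from one molecule, taken from a public data set and computed anew, share this pattern of bonds. For the class it counts which bonds change and which of them share an atom, nothing else in the molecule; no member has more than 9 non-hydrogen atoms.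

The reactant is a single five-membered ring of four carbons and one nitrogen, with two double bonds, C7-C3 and C5-N8, joined through the single bond C5-C3. N8 bears no hydrogen, and C5 and C3 bear one hydrogen each. N8 and C7 stand one atom apart, with the carbon that holds the amino group between them. Both sides of the step carry the same atoms and no formal charge. The new bond C7-N8 forms between those two atoms. C7-C3 drops to a single bond, C5-N8 drops to a single bond, and C5-C3 rises to a double bond. New in the product are a three-membered ring of N8, C7 and the amino-bearing carbon and a four-membered ring of N8, C5, C3 and C7, fused along the new bond. C7 now bears four single bonds, and N8 bears three, all to ring atoms.

Both barriers count from the minimum at the reactant end of the path, at B3LYP-D3(BJ)/def2-SVP in the gas phase, with geometries and harmonic frequencies of that level; in this class one molecule passes through the saddle point. Vibrations keep half a quantum each even at absolute zero: the zero-point energy; its change on the way to the saddle point goes into the barrier. A correction of -2.8 kcal/mol leads from this step's barrier of 77.0 kcal/mol in electronic energy to 74.2 kcal/mol with zero-point energy. 212 steps counted for the class: a median correction of -1.3 kcal/mol, four in five between -2.0 kcal/mol and -0.8 kcal/mol; this step's correction lies under that range. Taking 1.3 kcal/mol off the electronic barrier of each of these steps gave the one with zero-point energy to within 0.7 kcal/mol in at least four cases in five: the margin to keep. 77.0 kcal/mol less 1.3 kcal/mol leaves 75.7 kcal/mol; computed: 74.2 kcal/mol; the gap, 1.5 kcal/mol, lies outside the margin.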